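Start with what sits around the reacting atoms. For the names, partner A is `C=CC[N+:7](=[CH2:8])[O-:9]`, which bears N7, C8 and O9, and partner B is `[CH2:3]=[CH:1]C=O`, which bears C1 and C3. In partner A the nitrogen N7 carries a formal positive charge, an allyl group, a double bond to the methylene carbon C8 and a single bond to the negatively charged oxygen O9. In partner B the alkene C3-C1 has an unsubstituted methylene end, C3, while C1 carries the aldehyde group. The whole step is `C=CC[N+:7](=[CH2:8])[O-:9].O=C[CH:1]=[CH2:3]>>C=CC[N:7]1[CH2:8][CH2:3][C@H:1](C=O)[O:9]1`. Two new bonds are needed: C8-C3 forms and O9-C1 forms. That makes a five-membered ring in the product `C=CC[N:7]1[CH2:8][CH2:3][C@H:1](C=O)[O:9]1`, with the aldehyde group on the carbon next to the ring oxygen. On the drawing C8-N7 drops to a single bond, and C3-C1 drops to a single bond too.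

Now the view from the structures alone. The forecaster reasoned that the aldehyde group pulls density out of the alkene and that the methylene end of the enal should be its most electrophilic site. It mistook the carbon end of the dipole for the more nucleophilic end, which in a nitrone is the oxygen, and so thought that the carbon-carbon bond should run ahead of the carbon-oxygen bond at the saddle point. The carbon-carbon contact was expected to be the tighter one, and the carbon-oxygen contact was expected to be still stretched. For the climb, the forecaster argued from an allyl group that would do nothing much electronically and from an electron-poor alkene.

On to the optimised saddle point, where the reacting atoms form a ring of five atoms in the endo arrangement, with the aldehyde carbonyl group s-cis to the reacting C3-C1 double bond. It shows 2.03 Å for C8-C3 and 2.33 Å for O9-C1 at the transition state. For the carbon-carbon contact, the forecast of 2.15 Å for C8-C3 was 0.12 Å too long, which counts as a hit. The forecast of 2.45 Å for O9-C1 was 0.12 Å too long, which counts as a hit. Note for the next numbers: bond orders are Wiberg bond orders in the IAO basis and charges are IAO charges, at B3LYP-D3(BJ)/def2-SVP. How far has each new bond come? C8-C3 stands at 47% of its change in bond order at the transition state, and O9-C1 stands at 23% of its change in bond order. As for the sequence, along the path C8-C3 changes before O9-C1. On which bond has the head start, the blind forecast that C8-C3 would be further along than O9-C1 at the transition state holds: C8-C3 is further along than O9-C1 at the transition state. Regarding position and profile, this is an early transition state, and the path has a single stage.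

Which partner gives electrons? A hint comes from the frontier orbitals: the gap from the HOMO of partner B to the LUMO of partner A at B3LYP-D3(BJ)/def2-SVP, 6.5 eV, is larger than the gap from the HOMO of partner A to the LUMO of partner B at B3LYP-D3(BJ)/def2-SVP, 4.0 eV.

How high is the climb? Convention: what follows is electronic energy at B3LYP-D3(BJ)/def2-TZVP on geometries from B3LYP-D3(BJ)/def2-SVP in the gas phase wherever nothing else is named, with each barrier counted from the separated molecules. The calculation gives a 5.1 kcal/mol barrier in electronic energy above the separated molecules at B3LYP-D3(BJ)/def2-TZVP//B3LYP-D3(BJ)/def2-SVP in the gas phase. The step ends with a reaction energy in electronic energy between the separate, relaxed molecules of the two sides at B3LYP-D3(BJ)/def2-TZVP//B3LYP-D3(BJ)/def2-SVP in the gas phase that comes to -22.2 kcal/mol. About the height, the blind forecast of 11.0 kcal/mol for the barrier in electronic energy above the separated molecules at B3LYP-D3(BJ)/def2-TZVP//B3LYP-D3(BJ)/def2-SVP in the gas phase was 5.9 kcal/mol too high. With the geometries unchanged, a better level, ωB97M-V/def2-TZVP, gives this step a reaction energy of -33.5 kcal/mol.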